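`C[O:3][C:5](C)(C)[CH:1](N)[C:8](=O)O`

The question is which bonds change in this rearrangement of one molecule and what barrier its saddle point carries. As drawn, C5 carries a methoxy group through O3 and two methyl groups, and its neighbour C1 carries an amino group, a hydrogen and the carboxylic acid group through C8: `C[O:3][C:5](C)(C)[CH:1](N)[C:8](=O)O>>C[O:3][CH:1](N)[C:5](C)(C)[C:8](=O)O`. This step is classed by the bonds that change in it: a carbon-carbon bond forms, a carbon-oxygen bond forms, a carbon-carbon bond breaks and a carbon-oxygen bond breaks; the other members are steps that start from one molecule, taken from two public data sets and computed anew, that share this pattern. The class takes in which changing bonds share an atom and leaves out all else in a structure; in size the members go up to 10 non-hydrogen atoms.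

The reactant is an alpha-amino acid whose side chain is a tertiary methyl ether. C8 is the carbon of the acid group, with a carbonyl oxygen and a hydroxyl group on it, and O3 is the ether oxygen, with one methyl group besides C5. Reactant and product are isomers, and the two neighbouring carbons C1 and C5 exchange their groups. C1-C8 breaks and C5-O3 breaks, which takes the acid group off C1 and the methoxy group off C5. C5-C8 forms and C1-O3 forms, which puts each group on the other carbon. At the saddle point the reacting atoms form a ring of four atoms, C1, C8, C5 and O3, in which each atom holds two of the four changing bonds. The product is a beta-amino acid: C1 now bears the amino group, the methoxy group and a hydrogen, so nitrogen and oxygen share one carbon, and C5 is a quaternary carbon with two methyl groups, C1 and the acid group.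

Both barriers count from the minimum at the reactant end of the path, at B3LYP-D3(BJ)/def2-SVP in the gas phase, with geometries and harmonic frequencies of that level; in this class one molecule passes through the saddle point. A barrier with zero-point energy is the electronic barrier plus the change in the energy that vibrations retain at absolute zero. This step's barrier: 83.2 kcal/mol in electronic energy, 78.4 kcal/mol with zero-point energy; the correction is -4.8 kcal/mol. Four in five of 92 counted steps of the class show a correction from -5.2 kcal/mol to -3.1 kcal/mol, median -4.3 kcal/mol; this step's correction lies inside that range. For a further step of the class: its electronic barrier less 4.3 kcal/mol, margin 1.2 kcal/mol: enough in at least four of five counted steps. 83.2 kcal/mol less 4.3 kcal/mol leaves 78.9 kcal/mol; computed: 78.4 kcal/mol; the gap, 0.5 kcal/mol, lies inside the margin. With the geometries unchanged, a better level, ωB97M-V/def2-TZVP, gives this step an electronic barrier of 91.3 kcal/mol.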